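I begin with what is drawn. In `COC(=O)[N:7]=[N+:4]=[N-:2]` the ester group sits on N7. N4 is the central nitrogen. N2 is the terminal nitrogen and carries no group at all. In `CC[C:8](C)=[CH2:1]` the two alkene carbons differ. C1 is a methylene end. C8 bears a methyl group and an ethyl group.

Two nitrogen ends meet two carbon ends, and I can pair them in two ways. One way is the substituted carbon at substituted nitrogen path: `COC(=O)[N:7]=[N+:4]=[N-:2].CC[C:8](C)=[CH2:1]>>CC[C@@:8]1(C)[N:7](C(=O)OC)[N:4]=[N:2][CH2:1]1`. Here N7-C8 forms and N2-C1 forms, and the product is `CC[C@]1(C)CN=NN1C(=O)OC`. The other way is the substituted carbon at terminal nitrogen path: `COC(=O)[N:7]=[N+:4]=[N-:2].CC[C:8](C)=[CH2:1]>>CC[C@@:8]1(C)[N:2]=[N:4][N:7](C(=O)OC)[CH2:1]1`. Here N7-C1 forms and N2-C8 forms, and the product is `CC[C@]1(C)CN(C(=O)OC)N=N1`. Each product has a five-membered ring. In each, the carbon-carbon double bond drops to a single bond, and so does the N4-N7 double bond. The same two molecules go in, and only the pairing differs.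

What should one expect from the structures alone? The forecaster reasoned that the ester group on N7 would draw electrons out of the azide. It reasoned that the filled orbital of the alkene would feed the empty orbital of the azide. The forecaster thought that the alkyl groups on C8 would push density toward C1. It expected the largest lobe of the filled orbital on C1 and the largest lobe of the empty orbital on N2. The forecaster reasoned that large lobe should meet large lobe, with N2 going to C1 and N7 going to C8. The forecaster thought that the methyl and ethyl groups beside the ester on N7 would pull the other way. It judged that this pull would trim the electronic preference and leave it standing. The forecaster expected that the substituted carbon at substituted nitrogen path would have the lower barrier. The forecaster guessed a size for the gap between the two barriers.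

Energies now. Energies are given in electronic energy at ωB97M-V/def2-TZVP//B3LYP-D3(BJ)/def2-SVP in the gas phase and a barrier is counted from the separated molecules, unless something else is named. The blind forecast that the substituted carbon at substituted nitrogen path would have the lower barrier holds: the barrier in electronic energy above the separated molecules at ωB97M-V/def2-TZVP//B3LYP-D3(BJ)/def2-SVP in the gas phase on the substituted carbon at substituted nitrogen path, 19.7 kcal/mol, is lower than that on the substituted carbon at terminal nitrogen path, 22.2 kcal/mol. On the size of that gap, the blind forecast of 2.5 kcal/mol for the gap by which the substituted carbon at substituted nitrogen path would lie below the other, both barriers taken in electronic energy above the separated molecules at ωB97M-V/def2-TZVP//B3LYP-D3(BJ)/def2-SVP in the gas phase, came out exactly right, which counts as a hit.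

I settle the fork next. The substituted carbon at substituted nitrogen path is favoured over the substituted carbon at terminal nitrogen path, of the paths computed, and the barrier in electronic energy above the separated molecules at ωB97M-V/def2-TZVP//B3LYP-D3(BJ)/def2-SVP in the gas phase of the substituted carbon at substituted nitrogen path lies 2.5 kcal/mol below that of the substituted carbon at terminal nitrogen path.

Now I go to the transition states. In both, the reacting atoms form a ring of five atoms. The charges are IAO charges and the bond orders are of Wiberg's kind, in the IAO basis, at B3LYP-D3(BJ)/def2-SVP. The transition state is early in both paths. I compare how far the forming bonds have come: the mean share of their change in bond order that the two forming bonds have made at the transition state of the substituted carbon at terminal nitrogen path, 33%, and that at the transition state of the substituted carbon at substituted nitrogen path, 31%, are about the same. Next I ask how evenly the two bonds form. The synchronicity at the transition state of the substituted carbon at substituted nitrogen path, 0.83, is smaller than that at the transition state of the substituted carbon at terminal nitrogen path, 0.95.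

I turn to the charges, atom by atom. The charge on N2 at the transition state of the substituted carbon at terminal nitrogen path, -0.14 e, is more negative than that at the transition state of the substituted carbon at substituted nitrogen path, -0.11 e. For the substituted nitrogen, I write down -0.24 e on N7 at the transition state of the substituted carbon at substituted nitrogen path. Beside it stands -0.22 e on N7 at the transition state of the substituted carbon at terminal nitrogen path. At the carbon ends I find 0.11 e on C8 at the transition state of the substituted carbon at substituted nitrogen path and -0.31 e on C1. The rival carbon ends carry 0.03 e on C8 at the transition state of the substituted carbon at terminal nitrogen path and -0.23 e on C1.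

I still have to compare the two ring products with their starting molecules. The reaction energy in electronic energy between the separate, relaxed molecules of the two sides at ωB97M-V/def2-TZVP//B3LYP-D3(BJ)/def2-SVP in the gas phase on the substituted carbon at terminal nitrogen path, -33.2 kcal/mol, and that on the substituted carbon at substituted nitrogen path, -32.9 kcal/mol, are about the same.

Then I return to the barriers: the barrier in electronic energy above the separated molecules at B3LYP-D3(BJ)/def2-SVP in the gas phase on the substituted carbon at terminal nitrogen path, 14.7 kcal/mol, is higher than that on the substituted carbon at substituted nitrogen path, 11.9 kcal/mol.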